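Which bonds have to be made and broken in `CCC/[C:9](C)=[S+:4]/[O-:6].C[C:3]#[C:1]C(F)(F)F>>CCC[C@:9]1(C)[S:4][O:6][C:3](C)=[C:1]1C(F)(F)F`, starting from C9-C1 and O6-C3?

As drawn, from left to right, this step is a 1,3-dipolar cycloaddition of a sulfine (a thiocarbonyl oxide) to an alkyne.

Two bonds form: C9-C1 and O6-C3. No bond is lost outright as drawn. C9-S4 drops to a single bond, and C1-C3 drops to a double bond. To see where these changes happen, take the two molecules one at a time.

Start with the sulfine. C9 is its carbon end: it carries a methyl group and a propyl chain, and a double bond joins it to S4. S4 has a formal positive charge and is bonded to O6, which has a formal negative charge and no other bond. These three atoms make a chain, and its two ends, C9 and O6, are the atoms that take the new bonds. S4 stands between them and gets no new partner.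

Now the alkyne. It is a chain of four carbons with the triple bond C1-C3 in the middle. C3 carries a methyl group and C1 carries a trifluoromethyl group, so the two ends of the triple bond differ, and it matters which end meets which. As drawn, C9 pairs with C1, the carbon with the trifluoromethyl group, and O6 pairs with C3, the carbon with the methyl group.

No hydrogen moves and no atom leaves, so every atom of the two molecules stands in the product. That product is a neutral five-membered ring of C9, S4, O6, C3 and C1. C9 is now a stereocentre, bearing the methyl group, the propyl chain, S4 and C1.

In this class two molecules meet at the saddle point; level, geometries and harmonic frequencies: B3LYP-D3(BJ)/def2-SVP; ideal gases, 298.15 K, 1 atm each; barriers count from the separated molecules. From electronic to Gibbs free energy a barrier adds three changes: zero-point energy, thermal enthalpy, and entropy times minus the temperature. A correction of +14.3 kcal/mol leads from 9.6 kcal/mol in electronic energy to 23.9 kcal/mol in free energy. Two molecules become one unit at the saddle point, so free motion turns into vibration: the entropy term alone comes to +13.8 kcal/mol. 615 reactions of the class are counted: their median correction is +13.8 kcal/mol, and four of five run from +12.6 kcal/mol to +15.3 kcal/mol; here it lies inside that range. Among these reactions a correction of +13.8 kcal/mol brought the electronic barrier to the one in free energy, within a margin of 1.5 kcal/mol, in at least four cases in five. This reaction's own sum, 23.4 kcal/mol, misses the computed 23.9 kcal/mol by 0.5 kcal/mol: inside the margin. Oxidised sulfur needs a larger basis than def2-SVP. With the geometries unchanged, a better level, ωB97M-V/def2-TZVP, gives this step an electronic barrier of 19.7 kcal/mol.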